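Start with the groups at the reacting atoms, as the drawing gives them: `N#C[C:7]1=[CH:5][CH2:9][S:10](=O)(=O)[CH2:2][CH:4]=[CH:1]1>>N#C/[C:7]([CH:5]=[CH2:9])=[CH:1]/[CH:4]=[CH2:2].O=[S:10]=O`. As drawn, from left to right, this step is a cheletropic loss of sulfur dioxide from a 2,7-dihydrothiepine 1,1-dioxide to a hexa-1,3,5-triene whose middle double bond is cis along the chain. What sits at the reacting atoms? S10 carries two oxygens, each by a double bond, and two ring carbons, C9 and C2. Both of those carbons are methylene groups. Each has one carbon neighbour: C5 for C9 and C4 for C2, and each of these neighbours bears one hydrogen. Where is the substituent? You find the cyano group on C7, which is bonded to C5 and C1, two bonds from C9 and three bonds from C2. The reactant is a seven-membered ring of six carbons and one sulfur. What is gone on the product side? C9-S10 and C2-S10 break, and S10 with its two oxygens stands apart as sulfur dioxide. What is new? C9-C5, C7-C1 and C4-C2 each rise to a double bond, while C5-C7 and C1-C4 each drop to a single bond. The other product is an open chain of six carbons running C9, C5, C7, C1, C4, C2, with the methylene carbons C9 and C2 as its two ends. The geometries come from B3LYP-D3(BJ)/def2-SVP and stay the same at both levels; all energies are electronic energies in the gas phase; each reaction energy is taken between the separate, relaxed molecules of the two sides. This step's reaction energy is 8.8 kcal/mol at B3LYP-D3(BJ)/def2-SVP and 17.0 kcal/mol at ωB97M-V/def2-TZVP; the shift is +8.2 kcal/mol. Within the class, over 137 counted steps, the shift has a median of +7.2 kcal/mol, eight of ten from +5.3 kcal/mol to +8.6 kcal/mol; among those counted, this step lies inside that span. For a further step of this class, the estimate of the reaction energy at ωB97M-V/def2-TZVP is the value at B3LYP-D3(BJ)/def2-SVP plus 7.2 kcal/mol, allowing 1.9 kcal/mol, that span's farthest reach from its median; such a margin covers the move from one level to the other and says nothing of the error left at the second. This step by the rule: 8.8 kcal/mol plus 7.2 kcal/mol comes to 16.0 kcal/mol; the value computed at ωB97M-V/def2-TZVP is 17.0 kcal/mol; the difference, 1.0 kcal/mol, is inside the margin.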